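Let us put the step on the board and take our time with it: `COC(=O)[C@]1(NC(C)=O)C[C@H:6]2[C:9](=O)[O:4][C@@H:3]1[CH:2]=[CH:5]2>>O=[C:9]=[O:4].COC(=O)[C@]1(NC(C)=O)C[CH:6]=[CH:5][CH:2]=[CH:3]1`. The forecaster reasoned that free carbon dioxide would be an exceptionally stable fragment, and it reasoned that the step should therefore run strongly downhill in free energy. The forecaster concluded that the transition state should come early.

Now we trace the drawing ourselves. C3 and C6 are the two bridgehead carbons of a six-membered carbocycle, and the bridge between them runs through O4 and the carbonyl carbon C9. The second oxygen of the bridge stays on C9. C2 and C5 carry the double bond of the ring as drawn. The ester and acetamido groups share the quaternary carbon next to C3, and a methylene links that carbon to C6. Two bonds break, C3-O4 and C6-C9. In the drawn diene C6-C5 and C2-C3 each rise to a double bond, and C5-C2 drops to a single bond. O4-C9 gains double-bond character in the carbon dioxide. The step drawn here, read from left to right, is a retro-Diels-Alder loss of carbon dioxide from the bicyclic adduct of a 2-pyrone and an alkene.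

Back to the forecaster and the two breaking bonds. The forecaster judged C3-O4 to be the weaker and the more polar of the pair. It reasoned that developing carbonyl character at C9 would assist that cleavage. It expected C3-O4 to be clearly lengthened and yet to be the less stretched of the two. The forecaster reasoned that the carbon end of the departing fragment would have to move farther before carbon dioxide could linearize, and it expected C6-C9 to be stretched further. The forecaster argued that a transition state releasing a fragment should gain in activation entropy, and it thought this would trim the enthalpic cost a little. It expected a barrier that would still call for heating.

We keep all of that on the board and go to the computed structures, one bond at a time. The optimised saddle point has a single imaginary frequency of 450i cm-1. Of the stretching of the two breaking bonds in the imaginary mode, C6-C9 makes up 59%. Taking the carbon-carbon bond, the reactant has C6-C9 at 1.53 Å at the reactant end of the path, and the saddle point has C6-C9 at 1.75 Å at the transition state. The forecast of 2.25 Å for C6-C9 is 0.50 Å longer than the calculated value. Turning to the carbon-oxygen bond, we find C3-O4 at 1.45 Å at the reactant end of the path, and then C3-O4 at 2.22 Å at the transition state. The forecast of 2.05 Å for C3-O4 is 0.17 Å shorter than the calculated value.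

How far has each bond come? Charges are IAO charges and bond orders are Wiberg bond orders in the IAO basis, at B3LYP-D3(BJ)/def2-SVP. The saddle point shows C6-C9 with a bond order of 0.63 at the transition state and C3-O4 with a bond order of 0.26. Around the ring we read C6-C5 with a bond order of 1.23, C2-C3 with a bond order of 1.43 and C5-C2 with a bond order of 1.46. The departing fragment has O4-C9 with a bond order of 1.46. C6-C9 has covered 33% of the way to its product bond order, and C3-O4 has covered 72% of the way to its product bond order. On average the two breaking bonds stand at 52% of their change in bond order. The blind forecast that the transition state would be early does not hold: the saddle point is central. As for the sequence, along the path C3-O4 changes before C6-C9. The path has a single stage. The saddle point carries a synchronicity of 0.63 at the transition state.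

Now the charges on the bridge. The reactant has a charge of -0.35 e on O4 at the reactant end of the path, and the saddle point has a charge of -0.47 e on O4 at the transition state. At C9 the reactant has a charge of 0.51 e on C9 at the reactant end of the path, and the saddle point has a charge of 0.52 e on C9 at the transition state.

That leaves the energies. Barriers are counted from the minimum at the reactant end of the path; unless something else is named they are given in free energy (low modes after Grimme, 1 atm), in the gas phase, at ωB97M-V/def2-TZVP//B3LYP-D3(BJ)/def2-SVP. The step comes with a -11.4 kcal/mol reaction energy in free energy (low modes after Grimme, 1 atm) between the minima at the two ends of the path at ωB97M-V/def2-TZVP//B3LYP-D3(BJ)/def2-SVP in the gas phase. Going from the gas phase to the SMD (solvation model based on density) continuum model of acetonitrile at B3LYP-D3(BJ)/def2-SVP, in electronic energy, moves the barrier, counted from the reactant at its lowest located minimum, by 0.8 kcal/mol, which counts as about the same. Going from the gas phase to the SMD (solvation model based on density) continuum model of toluene at B3LYP-D3(BJ)/def2-SVP, in electronic energy, moves the barrier, counted from the reactant at its lowest located minimum, by 0.4 kcal/mol, which counts as about the same. Last comes the height of the saddle point itself. Keeping the structures of the saddle point and of the minima on both sides as B3LYP-D3(BJ)/def2-SVP gave them, the barrier in free energy (low modes after Grimme, 1 atm) above the minimum at the reactant end of the path in the gas phase is 27.4 kcal/mol at B3LYP-D3(BJ)/def2-SVP, 37.3 kcal/mol at M06-2X/6-31G(d), 32.5 kcal/mol at PBE0-D3(BJ)/def2-SVP, 31.2 kcal/mol at PBE0-D3(BJ)/def2-TZVP and 35.3 kcal/mol at ωB97M-V/def2-TZVP. The blind forecast of 29.0 kcal/mol for the barrier in free energy (low modes after Grimme, 1 atm) above the minimum at the reactant end of the path at ωB97M-V/def2-TZVP//B3LYP-D3(BJ)/def2-SVP in the gas phase lies 6.3 kcal/mol under the calculated value.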